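`C[N+:7](=[CH2:8])[CH2-:4].CO[C:6](C)=[CH2:3]`

The bonds C8-C3 and C4-C6 have to be made in `C[N+:7](=[CH2:8])[CH2-:4].CO[C:6](C)=[CH2:3]>>CO[C@@:6]1(C)[CH2:4][N:7](C)[CH2:8][CH2:3]1`. The step drawn here, read from left to right, is a 1,3-dipolar cycloaddition of an azomethine ylide to an alkene. C8-N7 drops to a single bond, as does C3-C6, and neither bond breaks. The ylide `[CH2:8]=[N+:7]([CH2-:4])C` has N7 at its centre, with the positive charge, a methyl group, a double bond to the methylene carbon C8 and a single bond to C4, a methylene carbon with the negative charge. The alkene `[CH2:3]=[C:6](C)OC` joins the terminal methylene carbon C3 by a double bond to C6, which bears a methoxy group and a methyl group. The product `CO[C@:6]1(C)[CH2:3][CH2:8][N:7](C)[CH2:4]1` is a five-membered ring of N7, C8, C3, C6 and C4, with N7 neutral and C6 drawn as a stereocentre. The transition state is exo, its reference group being the methyl group on C6. No structure was relaxed in a solvent model: each such model acts on the gas-phase geometries as they are; each barrier stands above the separated molecules; every barrier here is an electronic energy at B3LYP-D3(BJ)/def2-SVP. For this step a barrier of 2.7 kcal/mol in the gas phase stands beside one of 4.6 kcal/mol in a conductor-like polarizable continuum model of acetonitrile; that makes a shift of +1.9 kcal/mol. With 112 steps of this class counted, this change of medium moves the barrier by +2.4 kcal/mol in the median; +1.7 kcal/mol to +3.5 kcal/mol covers eight of ten steps; this step is one of the counted; it lies within that span. For a further step that belongs to this class, the barrier in the gas phase plus 2.4 kcal/mol serves as the estimate of the one in the conductor-like model of acetonitrile, in most cases within 1.1 kcal/mol, the span's greatest distance from the median; such a margin leaves the continuum model's own error aside. With this step's own numbers the rule reads 2.7 kcal/mol plus 2.4 kcal/mol, or 5.1 kcal/mol, beside 4.6 kcal/mol computed in the conductor-like model of acetonitrile; the gap, 0.5 kcal/mol, lies inside the margin; had nothing been added, 1.9 kcal/mol would lie between the two.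

How often such an estimate holds was counted on some computed cases of the class; for further cases it may hold less often.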